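Let us stand at the board and read the two molecules slowly. In the first molecule, `C1CC1[N+:2](=[CH2:9])[O-:5]`, N2 carries three things: the oxygen O5, the methylene carbon C9 and a cyclopropyl group. N2 bears the formal positive charge and O5 the formal negative charge. C9 carries two hydrogens and is joined to N2 by a double bond. So C9, N2 and O5 make a run of three atoms with a reactive end on each side.

In the second molecule, `C1COC([C:7]#[N:6])O1`, the cyano group is made of C7 and N6. C7 sits on a ring carbon that stands between two ring oxygens, and that carbon keeps one hydrogen. N6 has C7 as its only neighbour. The ring with the two oxygens has five members, and the cyclopropyl ring has three.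

Written as one line, the step is `C1CC1[N+:2](=[CH2:9])[O-:5].C1COC([C:7]#[N:6])O1>>C1COC([C:7]2=[N:6][CH2:9][N:2](C3CC3)[O:5]2)O1`. As drawn, from left to right, this step is a 1,3-dipolar cycloaddition of a nitrone to a nitrile.

Reading the labels across the arrow, two bonds form: C9-N6 and O5-C7. C9-N2 drops to a single bond. N6-C7 is drawn triple on the left and double on the right. In `C1COC([C:7]2=[N:6][CH2:9][N:2](C3CC3)[O:5]2)O1`, the atoms C7, N6, C9, N2 and O5 stand in one ring. The cyclopropyl group stays on N2, and the ring with the two oxygens stays on C7. Both hydrogens of C9 are still on C9 across the arrow.

We fix our terms now. Barriers are counted from the complex of the two partners; unless something else is named they are given in electronic energy, in the gas phase, at B3LYP-D3(BJ)/def2-SVP. By bond order is meant the Wiberg bond order in the IAO basis.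

The pairs of atoms to watch are C9 with N6 and O5 with C7. 2% into the stretch of the path in which the bonds change, the electronic energy at B3LYP-D3(BJ)/def2-SVP in the gas phase stands at 5.0 kcal/mol above the complex of the two partners; C9-N6 is 2.66 Å long (bond order 0.05), O5-C7 is 2.36 Å long (0.09).

We return to C9 and N6, and to O5 and C7. 50% into that stretch the energy stands at 16.0 kcal/mol; C9-N6 is 2.14 Å long (bond order 0.31), O5-C7 is 1.89 Å long (0.38). The point at 50% of that stretch is not the path's end: its energy stands 33.7 kcal/mol above the minimum at the product end of the path. The step's balance is a -17.7 kcal/mol reaction energy in electronic energy between the minima at the two ends of the path at B3LYP-D3(BJ)/def2-SVP in the gas phase.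

Where does the transition state lie? The transition state comes at 56% of the stretch of the path in which the bonds change.

How far have the bond changes come there? Judged by how far the bond changes have come at the transition state, 40% on average (under 40% early, over 60% late), the transition state is central; the per cent of the stretch says where it lies on the way, which is another measure. Along the path the bonds change in one stage.

And how high does the saddle point stand? The calculation gives a barrier of 16.6 kcal/mol in electronic energy above the complex of the two partners at B3LYP-D3(BJ)/def2-SVP in the gas phase. Beside it stands a barrier of 18.2 kcal/mol in electronic energy above the complex of the two partners at ωB97M-V/def2-TZVP//B3LYP-D3(BJ)/def2-SVP in the gas phase.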